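The reaction as drawn, `O=C(c1ccc([C:9]#[N+:2][S-:4])cc1)C(F)(F)F.CO[CH:3]=[CH2:8]>>CO[C@@H:3]1[S:4][N:2]=[C:9](c2ccc(C(=O)C(F)(F)F)cc2)[CH2:8]1`, places an aryl ring on C9 and a methoxy group on C3. The aryl ring carries a trifluoroacetyl group para to C9, and this ketone appears unchanged on both sides of the arrow. C8 is the methylene end of the vinyl ether: it bears two hydrogens and no other group. N2 stands between C9 and S4, and the drawing gives N2 a formal positive charge and S4 a formal negative charge. One partner offers a chain of three atoms with C9 and S4 at its ends, and the other offers a carbon-carbon double bond with C3 and C8 at its ends. Joining the ends of these two units gives a ring of five atoms. Two ways of joining them exist, and the product as drawn shows one of them: S4 is bonded to C3, the carbon with the methoxy group, and C9 is bonded to C8, the methylene carbon. Counting neighbours makes the change plain. C9 starts with two neighbours, a carbon of the aryl ring and N2, and ends with three, C8 being the new one. S4 starts with one neighbour and ends with two. N2 keeps its two neighbours, and the sulfur-nitrogen bond is drawn single on both sides. The product as drawn carries no formal charges. C3 becomes a stereocentre, with the methoxy group, S4, C8 and a hydrogen on it, and the drawing gives one configuration. No hydrogen changes its place in the drawings, and no atom leaves either partner. What the drawings leave open is the energy needed to reach the saddle point between these structures.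

Energies are electronic, at B3LYP-D3(BJ)/def2-SVP; the barrier is counted from the complex of the two partners; each number in a solvent rests on single points at the gas-phase geometries and is set against the gas phase; 0.5 kcal/mol or less counts as about the same. For this step the calculation gives a barrier of 10.7 kcal/mol in the gas phase. The conductor-like model lowers the barrier by 0.7 kcal/mol in acetonitrile and lowers it by 0.4 kcal/mol in toluene: the second counts as about the same as in the gas phase. SMD lowers the barrier by 0.7 kcal/mol in acetonitrile and lowers it by 0.3 kcal/mol in toluene: the second counts as about the same as in the gas phase. The conductor-like model and SMD lie within 0.5 kcal/mol of each other in the barrier, for each solvent. Charges are IAO charges. The labelled atoms are C9, N2 and S4 of the chain and C3 and C8 of the vinyl ether; C9-C8 and S4-C3 form, C9-N2 drops to a double bond and C8-C3 drops to a single bond. The labelled atoms bear about as much charge, whatever its sign, at the transition state as at the reactant end of the path. Of every 100 steps computed alike whose labelled atoms bear about as much charge, signs aside, at the transition state, acetonitrile in the conductor-like model lowers the barrier in 46, leaves it about the same in 36 and raises it in 18: this step is one of the 46 with the lower barrier; in SMD acetonitrile lowers this step's barrier.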